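`O=[C:6]1[CH2:4][C@:8](c2ccccc2)(c2ccccc2F)[O:2]1>>O=[C:6]=[O:2].Fc1ccccc1[C:8](c1ccccc1)=[CH2:4]`

`N#Cc1ccc([C@@:8]2(c3ccccc3)[CH2:4][C:6](=O)[O:2]2)cc1>>N#Cc1ccc([C:8](c2ccccc2)=[CH2:4])cc1.O=[C:6]=[O:2]`

Read from left to right, both reactions drawn here are of one class: each is a loss of carbon dioxide from a beta-lactone ([2+2] cycloreversion to an alkene).

Same in both: a four-membered ring of O2, C6, C4 and C8. C6 is the carbonyl carbon, carrying its exocyclic oxygen and bonded to the ring oxygen O2 and to the methylene carbon C4. C4 links C6 to C8. C8 has no hydrogen: it is bonded to O2 and C4 and carries two aryl rings, one of them a plain phenyl in both the 2-fluorophenyl member and the 4-cyanophenyl member.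

Bond changes, identical for the two: C4-C6 breaks and C8-O2 breaks. C4-C8 rises to a double bond, and O2-C6 rises to a double bond. No bond forms between atoms that start out unbonded. The phenyl ring and the exocyclic oxygen take part in no drawn bond change.

The one thing that differs is the second aryl group on C8. In the 2-fluorophenyl member, fluorine sits on the ring carbon next to the one bonded to C8. In the 4-cyanophenyl member, a cyano group sits on the ring carbon opposite that one. Either way, the varied aryl group is attached directly to a reacting atom that gives up its bond to oxygen.

Products: carbon dioxide, from O2, C6 and the exocyclic oxygen, plus an alkene with C4 as its methylene end and C8 carrying the phenyl ring and the varied aryl group.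

A barrier means, for both members, the height above the reactant at its lowest located minimum; the energies at both levels rest on the geometries optimised at B3LYP-D3(BJ)/def2-SVP; which barrier is the lower is said only for gaps over 1.0 kcal/mol; every barrier below is an electronic energy in the gas phase.

The 2-fluorophenyl member comes to a barrier of 29.7 kcal/mol at B3LYP-D3(BJ)/def2-SVP, the 4-cyanophenyl member to one of 28.5 kcal/mol: the two lie 1.2 kcal/mol apart, and the 4-cyanophenyl member has the lower barrier.

The 2-fluorophenyl member's barrier stands at 36.8 kcal/mol and the 4-cyanophenyl member's at 36.1 kcal/mol at ωB97M-V/def2-TZVP; with 0.7 kcal/mol between the two, the barriers are too close to call.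

The change from B3LYP-D3(BJ)/def2-SVP to ωB97M-V/def2-TZVP moves the 2-fluorophenyl member's barrier by +7.1 kcal/mol and the 4-cyanophenyl member's by +7.6 kcal/mol; the gap between the two, counted as the 4-cyanophenyl member's barrier less the 2-fluorophenyl member's, changes from -1.2 kcal/mol to -0.7 kcal/mol, by 0.5 kcal/mol.

Over 196 counted pairs, made of 106 reactions of this class, a gap moves by 0.8 kcal/mol in the median where a barrier moves by 6.1 kcal/mol (sizes alone), and by 2.0 kcal/mol or less in eight pairs of ten; the order that is called at B3LYP-D3(BJ)/def2-SVP, in 151 pairs, stands at ωB97M-V/def2-TZVP in 119, is turned round in 4 and is too close to call in 28; the count takes in this pair too.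

If a further pair of this class is in question, the estimate of the gap at ωB97M-V/def2-TZVP is the gap at B3LYP-D3(BJ)/def2-SVP, to within 2.0 kcal/mol in eight cases of ten; a barrier by itself moves by 6.1 kcal/mol in the median, at least twice as far as a gap (0.8 kcal/mol); how true either level is lies outside these numbers.

The gap of this pair moves by 0.5 kcal/mol, which lies within the 2.0 kcal/mol that covers eight cases of ten; the order of the two is called at B3LYP-D3(BJ)/def2-SVP and too close to call at ωB97M-V/def2-TZVP.

How often such an estimate holds was counted on some computed cases of the class; for further cases it may hold less often.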